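`[c:6]1(c([nH]c([nH][cH:8]1)=O)=[O:3])[NH:4][C:2](=[O:1])[CH2:7]Oc1ccc(C(C)C)cc1`

A benzene ring and a uracil ring form the ends of this molecule, and a chain joins them. The benzene ring bears an isopropyl group and, opposite it, an ether oxygen; that oxygen leads through the methylene C7 to the carbonyl carbon C2, then to the amide nitrogen N4, which sits on C6 of the uracil ring. Here it is: `[c:6]1(c([nH]c([nH][cH:8]1)=O)=[O:3])[NH:4][C:2](=[O:1])[CH2:7]Oc1ccc(C(C)C)cc1`. You asked what moves when this amide turns. What happens here is a rotation around the bond from carbon to nitrogen of an N-aryl amide. C2 holds O1 and C7, while N4 holds H4 and C6. On the ring, C6 has C8 on one flank and the carbon bearing O3 on the other. OrbMol v2 (a neural network potential) supplied the coordinates and energies. The drawing leaves several things open. Which group lies beside O1 at each end? Does N4 keep its shape on the way up? Does the axis itself change in length? What becomes of the contact between H4 and O3? Does the uracil ring stay in the amide plane? And what does the journey cost in energy? Let us take the answers in turn. C6 and H4 trade places: C6 is on the side of O1 at the outset, H4 at the finish. The torsion O1-C2-N4-C6 goes from about 5° through -73° at the top to about 170°. The dihedral angle O1-C2-N4-H4 reads 47° at the top, against about 180° at the outset and about 10° at the finish. At the top C6 and H4 straddle the carbonyl plane and lean toward O1. At the top C2-N4 reads 1.46 Å; it is 1.36 Å at the outset and 1.38 Å at the finish. The angle sum at N4 reads about 330° at the top, against 360° at the outset and 357° at the finish. H4···O3 is 2.2 Å at the outset, 3.8 Å at the top and 3.4 Å at the finish. N4-C6 turns as well on the way. The tilt about N4-C6, counted from flat, is about 5° at the outset, about 70° at the top and about 60° at the finish. OrbMol v2 approximates ωB97M-V with def2-TZVPD. C2-O1 is 1.21 Å at the outset, 1.20 Å at the top and 1.21 Å at the finish. C2-C7 reads 1.51 Å at the top, against 1.53 Å at the outset and 1.53 Å at the finish. Those are the shapes; the energies come next. Numbers mean gas-phase electronic energy, measured from the starting form. The turn demands a climb of 18.5 kcal/mol to the saddle point. A single initial conformer lies behind the barrier. The second minimum sits 7.1 kcal/mol above the first. That leaves a return barrier of 11.4 kcal/mol. Only one of the two paths over the top was computed.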